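On the left of `C/[CH:9]=[CH:4]/[CH2:3][SiH2:6]c1cc(F)cc(F)c1>>C[C@H:9]([CH:4]=[CH2:3])[SiH2:6]c1cc(F)cc(F)c1`, the methylene carbon C3 carries the silicon atom Si6 and stands next to the double bond between C4 and C9. The step drawn here, read from left to right, is a 1,3-silyl shift of an allylsilane.

What else does Si6 carry? It has two hydrogens and a phenyl ring with two fluorine atoms, each meta to the ring carbon that bears silicon. These ring atoms carry no labels, and the ring and both hydrogens on Si6 stand unchanged on the two sides of the arrow.

What sits on the alkene carbons? C4 carries one hydrogen and is joined to C3. C9 carries one hydrogen and a methyl group, the fourth carbon of the chain. The double bond is drawn trans, with C3 and the methyl group across it from each other.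

Which bonds change between the labelled atoms? Si6-C9 forms and Si6-C3 breaks, so silicon moves from one end of the allyl unit, C3, to the other end, C9. Within the same three carbons, C4-C9 drops to a single bond and C3-C4 rises to a double bond.

What is new in the product? C9 is now a stereocentre, drawn with one defined configuration, and it bears four different groups: Si6, a hydrogen, the methyl group and C4. C3 is now a terminal methylene with no bond to silicon.

Geometries from B3LYP-D3(BJ)/def2-SVP; on them electronic energies in the gas phase, barriers from the reactant at its lowest located minimum. Between B3LYP/def2-SVP and B3LYP-D3(BJ)/def2-SVP this step's barrier moves by +0.2 kcal/mol: from 48.5 kcal/mol to 48.7 kcal/mol. Among the 138 steps of its class computed alike the median move is -1.6 kcal/mol; between -2.6 kcal/mol and -0.4 kcal/mol lie eight of ten: this step lies over the upper end of that span. For a next step of this class computed alike: add the class's median to the barrier at B3LYP/def2-SVP and allow for 1.2 kcal/mol: in eight of ten or more of these steps the sum lay that near the barrier at B3LYP-D3(BJ)/def2-SVP. On this step itself 48.5 kcal/mol with the median added gives 46.9 kcal/mol, 1.8 kcal/mol from the 48.7 kcal/mol at B3LYP-D3(BJ)/def2-SVP: outside that allowance; without the median added the miss is 0.2 kcal/mol; this step is one of the 138 steps counted.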